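The question: for the step below, how far apart do two kinds of calculation on one set of geometries place the barrier, where does this step stand among its like, and what allowance does that leave for a next step?

In `C[C:2](C)([C:7](N)=O)[CH2:8][OH:4]>>C[C:2](C)=[CH2:8].N[C:7](=O)[OH:4]`, the carbon C2 bears two methyl groups and is bonded to C7, the carbon of a primary amide group, and to C8, a methylene carbon; C8 carries the hydroxyl oxygen O4.

The steps of one class all share one pattern of changing bonds between the same elements; in this step a carbon-oxygen bond forms, a carbon-carbon bond breaks, a carbon-oxygen bond breaks and a carbon-carbon single bond becomes a double bond; the members are steps that start from one molecule, taken from two public data sets and computed anew.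

Membership goes by the changing bonds and by which of them share an atom, not by what else the molecule bears; the largest member has 10 non-hydrogen atoms.

The reactant is one open-chain molecule, and along that chain O4 stands three bonds from C7, through C8 and C2. Beyond C2, the amide carbon C7 bears the carbonyl oxygen and the amide nitrogen, and O4 bears its hydrogen. C7-O4 forms, a new bond between the hydroxyl oxygen and the amide carbon. C2-C7 breaks, which parts the amide carbon from the quaternary centre. C8-O4 breaks, which takes the hydroxyl oxygen off the methylene carbon. At the saddle point the reacting atoms form a ring of four atoms, C2, C7, O4 and C8. Two molecules result: C2-C8 rises to a double bond in `C=C(C)C`, isobutene, while C7 in `N[C:7](=O)[OH:4]`, carbamic acid, now bears O4 as a hydroxyl group beside the carbonyl oxygen and the nitrogen.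

The geometries come from B3LYP-D3(BJ)/def2-SVP; the barriers, electronic energies in the gas phase, count from the minimum at the reactant end of the path.

-2.3 kcal/mol: by so much this step's barrier moves from M06-2X/def2-TZVP, 79.6 kcal/mol, to ωB97M-V/def2-TZVP, 77.3 kcal/mol.

Of its class 343 steps are computed alike: for them that move has a median of -2.2 kcal/mol, and eight of ten lie between -3.1 kcal/mol and -0.5 kcal/mol: this step lies inside that span.

The barrier at ωB97M-V/def2-TZVP of a next step computed alike is estimated by its barrier at M06-2X/def2-TZVP with the class's median added, give or take 1.7 kcal/mol: it held in eight of ten or more of these steps.

Left as it stands, this step's 79.6 kcal/mol at M06-2X/def2-TZVP lies 2.3 kcal/mol from its barrier at ωB97M-V/def2-TZVP; the class's median added gives a sum of 77.4 kcal/mol, 0.1 kcal/mol away: within the allowance.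

This step is itself among the 343 steps counted.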